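`C[C:3](=O)[O:2]/[C:9](C)=[N:6]/CC#N>>C[C:3](=O)[N:6](CC#N)[C:9](C)=[O:2]`

`COC/[N:6]=[C:9](\C)[O:2][C:3](C)=O>>COC[N:6]([C:9](C)=[O:2])[C:3](C)=O`

One class holds both reactions shown: taken from left to right as drawn, either one is a Mumm rearrangement.

The cyanomethyl member and the methoxymethyl member share one reacting core, with the same labels on its atoms. The left-hand side of each is a single molecule: an acetyl group sits through its carbonyl carbon C3 on oxygen O2, O2 is bonded to C9, and C9 carries a methyl group and a double bond to nitrogen N6. The right-hand side of each is also a single molecule, with two acetyl groups on N6, one through C3 and one through C9, and O2 is now the carbonyl oxygen on C9. In both reactions the right-hand side has the new bond N6-C3, and O2-C3 is gone. C9-O2 rises to a double bond and C9-N6 drops to a single bond. The one group that is changed is the group on N6. In the cyanomethyl member it is a methylene carrying a cyano group, and in the methoxymethyl member a methylene carrying a methoxy group. On both sides this group sits on N6, an atom whose bonds change: its methylene carbon is bonded directly to N6, with the cyano group or the methoxy group attached one atom away from N6.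

Both reaction energies are defined alike: the difference between the reactant and the product, each at its lowest located minimum, with the left-hand side subtracted; the four numbers rest on the structures optimised in the gas phase; lower means more negative or less positive, and a lower member is named only where the two differ by more than 1.0 kcal/mol; the level B3LYP-D3(BJ)/def2-SVP and electronic energy are common to the four reaction energies.

In the gas phase, -19.4 kcal/mol is computed as the reaction energy of the cyanomethyl member, -20.4 kcal/mol as that of the methoxymethyl member; with a difference of 1.0 kcal/mol no lower member is named.

For the reaction energy in a conductor-like polarizable continuum model of toluene the calculation returns -19.3 kcal/mol for the cyanomethyl member and -20.5 kcal/mol for the methoxymethyl member, so that the methoxymethyl member lies 1.2 kcal/mol lower.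

Subtracting the cyanomethyl member's reaction energy from the methoxymethyl member's gives the energy of a formal exchange: the methoxymethyl member's reaction forwards, the cyanomethyl member's backwards.

Putting the conductor-like model of toluene in place of the gas phase shifts the cyanomethyl member's reaction energy by +0.1 kcal/mol and the methoxymethyl member's by -0.1 kcal/mol; the difference reads -1.0 kcal/mol in the gas phase and -1.2 kcal/mol in the conductor-like model of toluene and so changes by 0.2 kcal/mol.

For 136 counted pairs from 109 reactions of the class, the median shift of a reaction energy is 0.5 kcal/mol in size, the median change of a difference 0.3 kcal/mol; eight in ten differences change by 0.6 kcal/mol or less; of 96 pairs with a lower member in the gas phase, that member is still the lower in the conductor-like model of toluene in 93, the other one in none, and the call is too close in 3; this pair is one of the pairs counted for the class.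

Given a further pair from this class, carry the difference in the gas phase over unchanged; eight times out of ten the difference in the conductor-like model of toluene lies within 0.6 kcal/mol of that; the lower member stays the lower in 93 of 96 pairs that can be ranked; single reaction energies are shifted more, but less than twice as much: 0.5 kcal/mol against 0.3 kcal/mol in the median; whether the continuum model is right in itself, these counts do not say.

In this pair the difference changes by 0.2 kcal/mol, within the rule's 0.6 kcal/mol; in the gas phase no lower member can be named, while in the conductor-like model of toluene the methoxymethyl member lies lower.

How often such an estimate holds was counted on some computed cases of the class; for further cases it may hold less often.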